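As drawn in `FC(F)(F)[C:9]1=[N:8][C@H:6](C2CC2)[CH2:4]1>>FC(F)(F)[C:9](/[N:8]=[CH:6]\C1CC1)=[CH2:4]`, a trifluoromethyl group sits on C9 and a cyclopropyl group on C6, which also carries one hydrogen and is a stereocentre. Next to both of them stands C4, a plain methylene with two hydrogens and no group of its own. N8 carries no substituent at all. The reactant is a small cyclic imine: a four-membered ring with one nitrogen and one carbon-nitrogen double bond in it. Going round, C9 is double-bonded to N8, N8 is joined to C6, C6 to C4, and C4 back to C9. The change is a ring opening. C4-C6 breaks, and the ring is gone with it. The pi bonds shift along the chain that remains: C9-N8 drops to a single bond, N8-C6 rises to a double bond, and C4-C9 rises to a double bond. In the open-chain product C4 is a terminal methylene, and C6, with its one hydrogen, is no longer a stereocentre.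

A card (a summary in numbers, counted over reactions of one class) of this reaction's class rests on 40 reactions that we have computed ourselves; each is, as drawn, a four-electron ring opening of a 1-azetine; without exception they start from a 1-azetine with a trifluoromethyl group at position 2 and a group at position 4; where a reaction has more than one path, the card counts the one that forms the new carbon-nitrogen double bond in the (Z) form. At ωB97M-V/def2-TZVP//B3LYP-D3(BJ)/def2-SVP in the gas phase, all energies are electronic; a barrier counts from the minimum at the reactant end of the path. With 39.2 kcal/mol as their median, eight of ten of the card's barriers fall between 36.0 kcal/mol and 41.2 kcal/mol. Tried on its own members, each left out in turn, the median of the others misses the calculated barrier by 1.6 kcal/mol on the mean; 72% of these estimates lie within two kcal/mol. Without this reaction in the count the card's median, its estimate, is 39.2 kcal/mol. The barrier that the calculation finds for this reaction is 39.8 kcal/mol. Held against the range that eight in ten of the card's barriers fill, this barrier lies inside it. The estimate came out 0.6 kcal/mol too low, a miss smaller than the card's mean error of 1.6 kcal/mol. At the saddle point, for C4-C6 eight of ten of the card's reactions have 2.13 Å to 2.16 Å, the card estimates 2.15 Å, and the calculation gives 2.15 Å.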